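The question: for the reaction `[N-:8]=[N+:7]=[O:6].COC(C[C:3]#[CH:1])OC>>COC(C[c:3]1[n:8][n:7][o:6][cH:1]1)OC`, how high is the barrier, how long are the two forming bonds at the transition state, and what does that transition state look like?

The forecaster could see these structures, the bonds that change, the level and the medium, and it could see no number of the calculation. The step drawn here, read from left to right, is a 1,3-dipolar cycloaddition of nitrous oxide to an alkyne. Partner A is `[N-:8]=[N+:7]=[O:6]`, which bears O6, N7 and N8, and partner B is `[CH:1]#[C:3]CC(OC)OC`, which bears C1 and C3. In the drawn product O6 is bonded to C1 and N8 to C3, so O6-C1 and N8-C3 form and a ring of five atoms closes. C1 carries the hydrogen of the alkyne end, and C3 carries the methylene that leads to the carbon with two methoxy groups.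

The forecaster reasoned that partner A should be a reluctant dipole. It thought this stable linear molecule would cost a great deal to bend. The forecaster judged partner B unactivated because the methylene should insulate its two methoxy groups from the alkyne. It concluded that nothing should lower the barrier appreciably. It expected the entropy lost in tightening the complex into an ordered transition state to push the barrier up further. It expected the two forming bonds to be similar in length. It also expected O6-C1 to be somewhat shorter than N8-C3. The forecaster pictured two partly formed bonds and a dipole only partly bent, and it concluded that the transition state would be central.

Now the geometry. The reacting atoms form a ring of five atoms at the transition state. For the carbon-oxygen bond, the optimised structure has O6-C1 at 2.12 Å at the transition state. The forecast of 2.12 Å for O6-C1 proved exactly right, which counts as a hit. The carbon-nitrogen bond is the second length asked for, and the same structure has N8-C3 at 2.05 Å. The forecast of 2.30 Å for N8-C3 proved 0.25 Å too long. The guess that O6-C1 would be the shorter of the two forming bonds does not hold. For comparison, the ring in the product has O6-C1 at 1.33 Å at the product end of the path and N8-C3 at 1.38 Å.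

The look of the transition state needs a scale. By bond order is meant the Wiberg bond order in the IAO basis, by charge the IAO charge, at B3LYP-D3(BJ)/def2-SVP. The forming bonds stand as O6-C1 with a bond order of 0.29 at the transition state and N8-C3 with a bond order of 0.37. The bonds already present in the partners stand as O6-N7 with a bond order of 1.43, N7-N8 with a bond order of 2.13 and C1-C3 with a bond order of 2.48. Along the path the bonds change in one stage. Over the whole path, O6-C1 stands at 25% of its change in bond order at the transition state, and N8-C3 stands at 29% of its change in bond order. The two forming bonds have made 27% of their change in bond order on average. The blind forecast that the transition state would be central does not hold: the transition state is early.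

Now the cost of reaching this structure. The level is ωB97M-V/def2-TZVP//B3LYP-D3(BJ)/def2-SVP in the gas phase, the energies are given in free energy (low modes after Grimme, 1 atm) and a barrier is counted from the complex of the two partners, unless something else is named. The first thing to ask is what each partner pays for its shape at the saddle point. The electronic distortion energy of partner A at B3LYP-D3(BJ)/def2-SVP in the gas phase, 30.2 kcal/mol, is larger than that of partner B, 8.9 kcal/mol. For the whole step the calculation gives a reaction energy of -36.8 kcal/mol at ωB97M-V/def2-TZVP//B3LYP-D3(BJ)/def2-SVP in the gas phase, in free energy (low modes after Grimme, 1 atm), between the minima at the two ends of the path.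

Now the height asked for in the question. The barrier in free energy (low modes after Grimme, 1 atm) above the complex of the two partners in the gas phase, always with the saddle point and the minima on both sides as optimised at B3LYP-D3(BJ)/def2-SVP, comes to 30.7 kcal/mol at B3LYP-D3(BJ)/def2-SVP, 31.7 kcal/mol at B3LYP-D3(BJ)/def2-TZVP, 34.3 kcal/mol at ωB97X-D/def2-SVP, 35.7 kcal/mol at ωB97X-D/def2-TZVP and 34.2 kcal/mol at ωB97M-V/def2-TZVP. The blind forecast of 36.0 kcal/mol for the barrier in free energy (low modes after Grimme, 1 atm) above the complex of the two partners at ωB97M-V/def2-TZVP//B3LYP-D3(BJ)/def2-SVP in the gas phase proved 1.8 kcal/mol too high, which counts as a hit.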